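`[Rh+2:4]<-1<-2<-3<-4([O:1]C(=[O:2])C(C)(C)C)(<-[cH]5[cH]4[cH]3[cH]1[cH-]25)<-[n:5]1cc(C(=O)OCC)c(n(C)c1-c1[cH:6]cccc1OCC)=O`

The organic partner is a pyrimidinone, held on rhodium Rh4 through ring nitrogen N5. The carbon beside N5 carries an aryl ring that offers C6 to the metal and bears an ethoxy group on its other ortho position, and the pyrimidinone also carries an ethyl ester and a methyl group on its second nitrogen.

`[Rh+2:4]<-1<-2<-3<-4([O:1]C(=[O:2])C(C)(C)C)(<-[cH]5[cH]4[cH]3[cH]1[cH-]25)<-[n:5]1cc(C(=O)OCC)c(n(C)c1-c1[cH:6]cccc1OCC)=O>>[Rh+2:4]1<-2<-3<-4<-5(<-[cH]6[cH]5[cH-]4[cH]3[cH]26)(<-[O:1]=C([OH:2])C(C)(C)C)<-[n:5]2c(n(C)c(c(C(=O)OCC)c2)=O)-c2[c:6]1cccc2OCC`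

At the start Rh4 bears cyclopentadienyl and pivalate. Arrows mark atoms through which ligands lend electrons to the metal, and neighbouring carbons with arrows are held side-on as one unit. In the drawing Rh4-C6 and H6-O2 form while C6-H6 breaks. The drawing shows a metalation of an aromatic carbon by rhodium, with the proton passed to a bound carboxylate. At the start C6 touches Rh4, although the drawing gives no bond. Both geometries and energies come from OrbMol v2 (a neural network potential). The start is the form with one arm of the carboxylate free, and the cost of getting there from the chelate is left out.

A forecast came first; it saw the drawing, the kind of step and a note on the starting form, and no number. The forecaster took the metal for a cationic centre with a bare ring, less rich in electrons and less crowded than a permethylated one, and judged it a good electrophile that already held C6, with the electrophilic contact partly paid for. The step then looked like a short hydrogen transfer, with free oxygen O2 of the pivalate reaching for H6 while O1 stayed on the metal, and a fairly strong internal base acting on a bond acidified by the charge promised an easy passage. Against that the forecaster set the closing metal ring, which forced the aryl ring towards the plane of the pyrimidinone and pressed the ethoxy group against the methyl on the ring nitrogen, adding twist at saddle and product. The forecaster therefore pitched the barrier above the very lowest values. The overall swap of a carboxylate-metal bond and a carbon-hydrogen bond for a strong rhodium-aryl bond and an acid oxygen-hydrogen bond, with the acid still held through its carbonyl, looked about even, tipped slightly uphill by the strain and the lost ion-pair-like hold. The saddle was pictured as fairly late in metal-carbon bonding, with Rh4-C6 almost formed, C6-H6 well stretched and the proton about midway.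

OrbMol v2 was fitted to ωB97M-V/def2-TZVPD; a small network trained at that level on similar steps corrected its electronic energies. The electronic energies contain no zero-point energy, while a hydrogen moves in this step. The complex is a cation with one charge, taken without a counterion. Barriers count from the starting form, in gas-phase electronic energy. The computation yields a 7.6 kcal/mol barrier. The barrier rests on a single starting conformer. The forecast of 9.0 kcal/mol for the barrier proved 1.4 kcal/mol too high. The end lies 10.0 kcal/mol below the start, and the product form faces an activation barrier of 17.6 kcal/mol for the way back. For end minus start the guess stood at 1.0 kcal/mol, 11.0 kcal/mol too high.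

Rh4-C6 comes to 2.22 Å at the saddle, against 2.61 Å in the reactant form and 2.03 Å in the product form. For Rh4-C6 at the transition state the guess was 2.16 Å, 0.06 Å too short. C6-H6 runs from 1.08 Å in the reactant form to 1.31 Å in the transition state. The guess for C6-H6 at the transition state, 1.37 Å, proved 0.06 Å too long. H6-O2 is 1.35 Å in the transition structure and 0.98 Å in the product form. Rh4-O1 passes from 2.02 Å through 2.06 Å in the transition structure to 2.14 Å. The angle C6-H6-O2 measures 162° at the transition state. At the saddle point the angle O1-Rh4-C6 comes to 101°. The angle N5-Rh4-C6 runs from 78° at the saddle to 79° in the product form. The remaining steps of the cycle were not computed.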